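Exam question: trace the step `C/[N+:1]([O-:4])=[CH:5]/c1ccccc1Cl.N#CC[C:7]#[CH:2]>>C[N:1]1[O:4][C:7](CC#N)=[CH:2][C@@H:5]1c1ccccc1Cl` along its path, and state where its transition state lies and how high the barrier stands.

The ring of atoms in which the bonds change has five members, which run N1, O4, C7, C2, C5 and back to N1. The step drawn here, read from left to right, is a 1,3-dipolar cycloaddition of a nitrone to an alkyne. Three of the ring atoms, N1, O4 and C5, belong to the nitrone `C/[N+:1]([O-:4])=[CH:5]/c1ccccc1Cl`: N1 carries the methyl group and a positive formal charge, O4 carries a negative formal charge, and N1 is double-bonded to C5, which bears the chlorophenyl ring and one hydrogen. The remaining two, C7 and C2, are the triple-bonded carbons of the alkyne `N#CC[C:7]#[CH:2]`: C2 is the terminal carbon with its hydrogen, and C7 bears the cyanomethyl group.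

Two bonds form. C5-C2 joins the carbon bearing the chlorophenyl ring to the terminal alkyne carbon, and O4-C7 joins the oxygen to the carbon bearing the cyanomethyl group. C5-N1 drops to a single bond, and C2-C7 drops to a double bond. The product `C[N:1]1[O:4][C:7](CC#N)=[CH:2][C@@H:5]1c1ccccc1Cl` contains a five-membered ring. In it C7 and C2 share the double bond, N1 keeps its methyl group, and C5 is a stereocentre bearing the chlorophenyl ring.

For the energies along the path, here the level is B3LYP-D3(BJ)/def2-SVP in the gas phase, energies are told in electronic energy and a barrier is measured from the complex of the two partners, save where something else is named. For the two forming bonds, the bond orders are of Wiberg's kind, in the IAO basis. The path has a single stage. The two distances to watch are C5-C2 and O4-C7. The point at 1% of the stretch of the path in which the bonds change has an electronic energy at B3LYP-D3(BJ)/def2-SVP in the gas phase of 9.0 kcal/mol above the complex of the two partners, with 2.64 Å for C5-C2 (bond order 0.05), 2.48 Å for O4-C7 (0.06).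

Where does the transition state lie? The transition state comes at 42% of the stretch of the path in which the bonds change. How high does it stand? The calculation gives a barrier that comes to 19.4 kcal/mol in electronic energy above the complex of the two partners at B3LYP-D3(BJ)/def2-SVP in the gas phase. Beside it stands a barrier that comes to 20.8 kcal/mol in electronic energy above the complex of the two partners at ωB97M-V/def2-TZVP//B3LYP-D3(BJ)/def2-SVP in the gas phase.

What do C5-C2 and O4-C7 look like at that place? The point at 42% of the stretch of the path in which the bonds change has an electronic energy at B3LYP-D3(BJ)/def2-SVP in the gas phase of 19.4 kcal/mol above the complex of the two partners, with 2.19 Å for C5-C2 (bond order 0.34), 2.05 Å for O4-C7 (0.33). At 42% of that stretch the path is not yet at its end: the energy there lies 55.2 kcal/mol above the minimum at the product end of the path. The step carries a -35.8 kcal/mol reaction energy in electronic energy between the minima at the two ends of the path at B3LYP-D3(BJ)/def2-SVP in the gas phase.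

How far have the two forming bonds come at the transition state? At the transition state the two forming bonds stand, on average, at 33% of their change in bond order; under 40% counts as early and over 60% as late, so it is early; the per cent of the stretch measures something else, the place on the way.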